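`CC(C)(C)O[C:4](=[CH2:6])[CH2:8][Se@@:7](C)=[O:5]>>CC(C)(C)O[C:4]([CH2:6][O:5][Se:7]C)=[CH2:8]`

`CC(C)(C)[C:4](=[CH2:6])[CH2:8][Se@@:7](C)=[O:5]>>CC(C)(C)[C:4]([CH2:6][O:5][Se:7]C)=[CH2:8]`

Taken from left to right as drawn, each of the two reactions is a [2,3]-sigmatropic rearrangement of an allylic sulfoxide or selenoxide (the Mislow-Evans type).

The single change between the two structures is the group on C4: a tert-butoxy group in the tert-butoxy member, a tert-butyl group in the tert-butyl member. The tert-butoxy group is bonded to C4 through its oxygen atom, the tert-butyl group through its quaternary carbon atom. On the left-hand side of each reaction stands an allylic selenoxide: Se7 carries O5, a methyl group and the methylene carbon C8, and C8 is attached to C4, which bears the terminal methylene carbon C6. On the right-hand side stands an isomer with an open chain in which selenium is attached to O5, O5 to C6 and C6 to C4, and C8 is now the terminal methylene carbon. In both members C6-O5 is the new bond and C8-Se7 is lost. C4-C8 rises to a double bond, and C6-C4 and Se7-O5 each drop to a single bond. The changed group sits on C4 on both sides, an atom whose two carbon-carbon bonds change. C4 stands next to C6 and C8, the carbon atoms of the bond that forms and the bond that breaks.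

Neither kind of energy has structures of its own: structures and harmonic frequencies are those of B3LYP-D3(BJ)/def2-SVP; lower means further towards the negative; at 1.0 kcal/mol or less apart, two reaction energies are too close to call; only the kind of energy changes; level and medium stay B3LYP-D3(BJ)/def2-SVP and the gas phase; one definition serves both members: right-hand side less left-hand side, taken between the reactant and the product, each at its lowest located minimum; the conditions behind a free energy are an ideal gas at 1 atm for each molecule, and 298.15 K. In electronic energy the reaction energy of the tert-butoxy member is -16.8 kcal/mol and that of the tert-butyl member -18.6 kcal/mol: a difference of 1.8 kcal/mol, and the tert-butyl member lies lower. The tert-butoxy member has a reaction energy of -16.3 kcal/mol in free energy, the tert-butyl member one of -17.6 kcal/mol, so that the tert-butyl member lies 1.3 kcal/mol lower. Run the tert-butyl member's reaction forwards and the tert-butoxy member's backwards, on paper: the energy of that exchange is the tert-butyl member's reaction energy less the tert-butoxy member's. The step from electronic energy to free energy changes the reaction energy of the tert-butoxy member by +0.5 kcal/mol and that of the tert-butyl member by +1.0 kcal/mol; that takes the difference from -1.8 kcal/mol to -1.3 kcal/mol: a change of 0.5 kcal/mol. In this class, where 66 pairs of 59 reactions are counted, a pair's difference changes by a median of 0.5 kcal/mol, against 0.5 kcal/mol for a reaction energy alone, both as sizes; in eight pairs out of ten the change is 0.9 kcal/mol or less; of 39 pairs with a lower member in electronic energy, that member is still the lower in free energy in 33, the other one in none, and the call is too close in 6; this pair was itself counted for the class. On a further pair from this class, take the difference in free energy to be its value in electronic energy: within 0.9 kcal/mol of that value eight times out of ten; the ranking is kept in 33 of 39 ranked pairs; here the difference is no steadier than a single reaction energy, whose median shift is 0.5 kcal/mol against 0.5 kcal/mol; agreement between the two settings is counted; the accuracy of the harmonic treatment is a separate matter. For this pair the rule is off by 0.5 kcal/mol, a miss within the 0.9 kcal/mol that covers eight pairs in ten; and the tert-butyl member keeps the lower reaction energy from electronic energy to free energy.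

How often such an estimate holds was counted on some computed cases of the class; for further cases it may hold less often.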